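The forecaster could see the drawn structures and the bonds that change, and what it could not see was any number of the calculation. The reaction as drawn is `CC[C:1]#[N+:8][CH2-:4].C[C:9](C1OCCO1)=[CH2:2]>>CC[C:1]1=[N:8][CH2:4][CH2:2][C@@:9]1(C)C1OCCO1`. The step drawn here, read from left to right, is a 1,3-dipolar cycloaddition of a nitrile ylide to an alkene. Partner A is `[CH2-:4][N+:8]#[C:1]CC`, which bears C1, C4 and N8, and partner B is `[CH2:2]=[C:9](C)C1OCCO1`, which bears C2 and C9.

The drawing comes first. In partner A, C1 carries an ethyl group and a triple bond to N8, which bears a formal plus charge, and N8 is joined to the methylene end C4, which bears a formal minus charge. In partner B, C9 carries a methyl group and a dioxolane ring, and it is double-bonded to the methylene end C2. Two new bonds form, C1-C9 and C4-C2, and C9-C2 drops to a single bond. The triple bond of partner A is a double bond in the product `CCC1=NCC[C@@]1(C)C1OCCO1`, which holds a new five-membered ring with one nitrogen. The ethyl group, the methyl group and the dioxolane ring are drawn alike on both sides.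

From these structures the forecaster reasoned that C4 would carry the larger share of the negative charge. It expected the main contact to run from C4 to C2, the unsubstituted end of the alkene. That contact should be the tighter of the two at the transition state. The forecaster thought that C1-C9 would stay clearly longer, with C9 carrying a methyl group and the dioxolane ring. It reasoned that the whole change should release a great deal of energy, since two sigma bonds would replace one pi bond and a high-energy dipole. With the new bonds still long, the transition state should be early. The forecaster expected a low barrier for the bare addition, and it thought that the ethyl group on C1 and the substituents on C9 would add a little to that.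

Now to the calculation, which locates the transition state with a single imaginary frequency of 275i cm-1, and the path runs in one stage. Take the contact at the substituted carbon: the optimised structure has a C1-C9 distance of 2.45 Å at the transition state. The forecast of 2.60 Å for C1-C9 was 0.15 Å too long, which counts as a hit. The contact between the two methylene ends comes next, and here the same structure has a C4-C2 distance of 2.52 Å. The forecast of 2.22 Å for C4-C2 was 0.30 Å too short. The guess that C4-C2 would be the tighter contact and C1-C9 clearly longer does not hold: C1-C9 is slightly the shorter of the two. For scale, the finished ring has a C1-C9 distance of 1.54 Å at the product end of the path and a C4-C2 distance of 1.54 Å. The imaginary mode can be divided between the two new bonds. Of the stretching of the two forming bonds in the imaginary mode, C1-C9 makes up 28%, and of the stretching of the two forming bonds in the imaginary mode, C4-C2 makes up 72%.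

How far have the bonds come at this point? Charges are IAO charges and bond orders are Wiberg bond orders in the IAO basis, at B3LYP-D3(BJ)/def2-SVP. The saddle point has a C1-C9 bond order of 0.20 at the transition state and a C4-C2 bond order of 0.23. Two bonds of the starting molecules belong in the same view, with a C9-C2 bond order of 1.67 and a C4-N8 bond order of 1.44. C1-C9 has covered 21% of the way to its product bond order, and C4-C2 has covered 23% of the way to its product bond order. The two forming bonds have made 22% of their change in bond order on average. The structure also comes with a synchronicity of 0.94 at the transition state. At the transition state, C4-C2 and C1-C9 are about equally far along. The blind forecast that the transition state would be early holds: this is an early transition state.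

Next, the two molecules as wholes. Partner A has given up 0.12 e of charge at the transition state, and partner B has taken up 0.12 e of charge at the transition state. The methylene end of partner A appears as C4 with a charge of -0.31 e at the reactant end of the path, then as C4 with a charge of -0.26 e at the transition state. Its other reacting carbon appears as C1 with a charge of -0.05 e at the reactant end of the path, then as C1 with a charge of 0.06 e at the transition state.

That leaves the energies. The level is ωB97M-V/def2-TZVP//B3LYP-D3(BJ)/def2-SVP in the gas phase, the energies are given in electronic energy and a barrier is counted from the separated molecules, unless something else is named. Across the whole step, the calculation arrives at a reaction energy of -78.6 kcal/mol at ωB97M-V/def2-TZVP//B3LYP-D3(BJ)/def2-SVP in the gas phase, in electronic energy, between the separate, relaxed molecules of the two sides. Now the climb to the saddle point. With the saddle point and the minima on both sides kept as optimised at B3LYP-D3(BJ)/def2-SVP, the barrier in electronic energy above the separated molecules in the gas phase comes to 8.5 kcal/mol at B3LYP/6-31G(d), 5.3 kcal/mol at M06-2X/def2-TZVP and 4.8 kcal/mol at ωB97M-V/def2-TZVP. The blind forecast of 13.0 kcal/mol for the barrier in electronic energy above the separated molecules at ωB97M-V/def2-TZVP//B3LYP-D3(BJ)/def2-SVP in the gas phase was 8.2 kcal/mol too high.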